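How close can a forecast made from the drawn structures alone come to this step's barrier and saddle-point lengths, and in which direction is it off?

Let us begin with what the forecaster could see and what it could not. It had the drawn reaction in front of it, `CC(C)(C)[N:7]=[N+:6]=[N-:1].C[C:5](C)=[CH2:8]>>CC(C)(C)[N:7]1[N:6]=[N:1][C:5](C)(C)[CH2:8]1`, along with the bonds that change, the level and the medium, and every number of the calculation stayed hidden from it.

The step drawn here, read from left to right, is a 1,3-dipolar cycloaddition of an azide to an alkene.

Partner A is `CC(C)(C)[N:7]=[N+:6]=[N-:1]`, which bears N1, N6 and N7, and partner B is `[CH2:8]=[C:5](C)C`, which bears C5 and C8.

Read the drawing with me first. In partner A, a tertiary butyl group stands on N7, N7 is joined to N6, and N6 is joined to the terminal N1. N6 carries the formal positive charge and N1 the formal negative one. In partner B, C5 carries two methyl groups and is double-bonded to the methylene end, C8. Two bonds form: N7-C8 and N1-C5. C8-C5 drops to a single bond, and so does N7-N6. The product carries a five-membered ring of three nitrogens and two carbons.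

Now for the forecaster's reasoning, beginning with the climb. The forecaster reasoned that neither partner was strongly polarized and that no conjugating group would lower the frontier gap. It thought that the alkyl groups on both partners would help a little. The forecaster judged that the missing acceptor on the alkene would still keep the barrier up.

Next came the geometry. The forecaster expected the two forming bonds to differ in length. It reasoned that N1-C5 would be the longer contact because C5 was the tertiary end of the alkene. It thought that the tertiary butyl group on N7 would still discourage a tight N7-C8 contact. The forecaster judged that both contacts would stand far from product bond lengths. It concluded that its barrier estimate and a moderately exothermic ring closure would go with a central transition state.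

With all that laid out, we can turn to the calculation. The path runs in one stage, and the saddle point has a single imaginary frequency of 394i cm-1. Watch that motion: of the stretching of the two forming bonds in the imaginary mode, N7-C8 makes up 40%, and of the stretching of the two forming bonds in the imaginary mode, N1-C5 makes up 60%.

Take the new contacts one at a time. The optimised structure has an N7-C8 distance of 2.16 Å at the transition state. The forecast of 2.15 Å for N7-C8 turned out 0.01 Å too short, which counts as a hit. Turning to the contact at the tertiary carbon, the saddle point has an N1-C5 distance of 2.14 Å. The forecast of 2.30 Å for N1-C5 turned out 0.16 Å too long. For comparison, the closed ring has an N7-C8 distance of 1.46 Å at the product end of the path and an N1-C5 distance of 1.50 Å.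

Distances are one measure of how far the atoms have come, and bond orders are another. To read them and the charges, note that the charges are IAO charges and the bond orders are of Wiberg's kind, in the IAO basis, at B3LYP-D3(BJ)/def2-SVP. The saddle point carries an N7-C8 bond order of 0.34 at the transition state and an N1-C5 bond order of 0.34. Among the bonds that were there from the start, it carries an N7-N6 bond order of 1.44, a C8-C5 bond order of 1.52 and an N6-N1 bond order of 2.07. Measured along the path, N7-C8 has made 35% of its change in bond order, and N1-C5 has made 36% of its change in bond order. On average the two forming bonds stand at 35% of their change in bond order. The blind forecast that the transition state would be central does not hold: the transition state is early.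

What about the electrons at that point? Partner A has taken up 0.05 e of charge at the transition state, and partner B has given up 0.05 e of charge at the transition state. Take the atoms of one forming bond. The path starts from N7 with a charge of -0.31 e at the reactant end of the path and then comes to N7 with a charge of -0.21 e at the transition state. At the carbon end, it starts from C8 with a charge of -0.33 e at the reactant end of the path and then comes to C8 with a charge of -0.26 e at the transition state. On the frontier orbitals, the gap from the HOMO of partner B to the LUMO of partner A at B3LYP-D3(BJ)/def2-SVP, 6.0 eV, is smaller than the gap from the HOMO of partner A to the LUMO of partner B at B3LYP-D3(BJ)/def2-SVP, 7.4 eV.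

Now we can come to the energies, and here the level is ωB97M-V/def2-TZVP//B3LYP-D3(BJ)/def2-SVP in the gas phase, energies are told in electronic energy and a barrier is measured from the complex of the two partners, save where something else is named. Getting each partner into its saddle-point shape has a price: the electronic distortion energy of partner B at B3LYP-D3(BJ)/def2-SVP in the gas phase, 8.5 kcal/mol, is smaller than that of partner A, 22.6 kcal/mol. Once distorted, the two partners meet with an electronic interaction energy of -15.1 kcal/mol between the two distorted partners at the transition state at B3LYP-D3(BJ)/def2-SVP in the gas phase. For the step from end to end, the calculation has a reaction energy of -26.3 kcal/mol in electronic energy between the minima at the two ends of the path at ωB97M-V/def2-TZVP//B3LYP-D3(BJ)/def2-SVP in the gas phase.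

That leaves the climb itself, the question we started from. The barrier in electronic energy above the complex of the two partners in the gas phase, always with the saddle point and the minima on both sides as optimised at B3LYP-D3(BJ)/def2-SVP, comes to 21.7 kcal/mol at B3LYP-D3(BJ)/def2-SVP, 23.1 kcal/mol at B3LYP/6-31G(d), 24.1 kcal/mol at M06-2X/6-31G(d), 27.9 kcal/mol at M06-2X/def2-TZVP and 26.1 kcal/mol at ωB97M-V/def2-TZVP. The blind forecast of 23.0 kcal/mol for the barrier in electronic energy above the complex of the two partners at ωB97M-V/def2-TZVP//B3LYP-D3(BJ)/def2-SVP in the gas phase turned out 3.1 kcal/mol too low.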